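Which bonds change in the step `C[S@+:5]([CH-:7]c1ccco1)[C:6](C)(C)[CH3:3]>>C[S:5][CH2:7]c1ccco1.C[C:6](C)=[CH2:3]`, and how high is its barrier among steps of its class?

The bond H3-C7 has to be made, and the bonds H3-C3 and C6-S5 have to be broken. As drawn, from left to right, this step is an alpha',beta elimination of a free sulfonium ylide over five centres, the ylide carbon taking the beta hydrogen, giving an alkene and a sulfide. The reactant is a neutral molecule with two formal charges: S5 bears the positive charge and C7, bonded to it, the negative one. S5 carries a methyl group, C7 and a tert-butyl group. C6 is the carbon of that tert-butyl group bonded to S5, and C3 is one of its three methyl carbons, bearing H3 and two further hydrogens. C7 bears one hydrogen and a furan ring, a five-membered ring with one oxygen, joined through the ring carbon next to that oxygen. In the sulfide `C[S:5][CH2:7]c1ccco1`, C7 is a methylene carbon bearing the former H3, bonded to a neutral S5 and to the furan ring. In the alkene `[CH2:3]=[C:6](C)C`, C3-C6 rises to a double bond, with C6 bearing two methyl groups and C3 two hydrogens.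

Electronic energies in the gas phase, barriers from the reactant at its lowest located minimum; both levels on geometries from B3LYP-D3(BJ)/def2-SVP. The barrier of this step: 14.1 kcal/mol at B3LYP-D3(BJ)/def2-SVP; 16.5 kcal/mol at B3LYP-D3(BJ)/def2-TZVP; the move, +2.4 kcal/mol. That move has a median of +3.5 kcal/mol in its class (62 steps computed alike) and runs from +3.1 kcal/mol to +4.0 kcal/mol in eight of ten: this step lies under the lower end of that span. For a next step computed alike, put the B3LYP-D3(BJ)/def2-TZVP barrier at the B3LYP-D3(BJ)/def2-SVP barrier plus the class's median, allowance 0.5 kcal/mol: it held in eight of ten or more of these steps. Left as it stands, this step's 14.1 kcal/mol at B3LYP-D3(BJ)/def2-SVP lies 2.4 kcal/mol from its barrier at B3LYP-D3(BJ)/def2-TZVP; the sum comes to 17.6 kcal/mol with the median, 1.1 kcal/mol away: outside the allowance. The 62 steps counted include this step. With the geometries unchanged, a better level, ωB97M-V/def2-TZVP, gives this step a barrier of 23.7 kcal/mol.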